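When people quote "the barrier" for the step `c1coc([C@@H:1]2[N:8]=[CH:9][CH2:4]2)n1>>c1coc(/[CH:1]=[N:8]\[CH:9]=[CH2:4])n1`, which number do they mean, and how many numbers are there to choose from?

Begin with the bonds, and keep the drawing in front of you. C4-C1 breaks. C9-N8 drops to a single bond. N8-C1 rises to a double bond, and C4-C9 rises to a double bond as well. The ring of the reactant is gone in the product, and C1, N8, C9 and C4 make up an open chain attached to the same five-membered ring. The step drawn here, read from left to right, is a four-electron ring opening of a 1-azetine.

That tells us what changes, and three questions stay open. How high is the saddle point between these two structures? From where is its height counted? And how far does the number move when the method or the surroundings change?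

We need a convention before any energy: barriers are counted from the reactant at its lowest located minimum; unless something else is named they are given in electronic energy, in the gas phase, at ωB97M-V/def2-TZVP//B3LYP-D3(BJ)/def2-SVP. For this step the calculation finds a 37.8 kcal/mol barrier in electronic energy above the reactant at its lowest located minimum at ωB97M-V/def2-TZVP//B3LYP-D3(BJ)/def2-SVP in the gas phase.

Now to the starting point. The path also has a minimum at its reactant end, a starting point of its own. Counting from there, the same saddle point carries a 37.5 kcal/mol barrier in electronic energy above the minimum at the reactant end of the path at ωB97M-V/def2-TZVP//B3LYP-D3(BJ)/def2-SVP in the gas phase.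

Next, hold the geometries still and vary the method. The barrier in electronic energy above the reactant at its lowest located minimum in the gas phase, always with the saddle point and the minima on both sides as optimised at B3LYP-D3(BJ)/def2-SVP, comes to 33.0 kcal/mol at B3LYP-D3(BJ)/def2-SVP, 33.7 kcal/mol at B3LYP-D3(BJ)/6-31G(d), 37.1 kcal/mol at M06-2X/def2-TZVP, 38.8 kcal/mol at ωB97X-D/6-311+G(d,p) and 37.8 kcal/mol at ωB97M-V/def2-TZVP.

How far does each method stand from the one that produced the geometries? Take them in turn. For the first, in electronic energy in the gas phase, the change from B3LYP-D3(BJ)/def2-SVP to B3LYP-D3(BJ)/6-31G(d)//B3LYP-D3(BJ)/def2-SVP moves the barrier, counted from the reactant at its lowest located minimum, by 0.6 kcal/mol, which counts as about the same. For the second, in electronic energy in the gas phase, the change from B3LYP-D3(BJ)/def2-SVP to M06-2X/def2-TZVP//B3LYP-D3(BJ)/def2-SVP raises the barrier, counted from the reactant at its lowest located minimum, by 4.1 kcal/mol. For the third, in electronic energy in the gas phase, the change from B3LYP-D3(BJ)/def2-SVP to ωB97X-D/6-311+G(d,p)//B3LYP-D3(BJ)/def2-SVP raises the barrier, counted from the reactant at its lowest located minimum, by 5.7 kcal/mol.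

Last come the surroundings: two solvents, each treated with two continuum models. With the first solvent, going from the gas phase to a conductor-like polarizable continuum model of acetonitrile at B3LYP-D3(BJ)/def2-SVP, in electronic energy, moves the barrier, counted from the reactant at its lowest located minimum, by 0.2 kcal/mol, which counts as about the same. Its second model adds a further entry: going from the gas phase to the SMD (solvation model based on density) continuum model of acetonitrile at B3LYP-D3(BJ)/def2-SVP, in electronic energy, raises the barrier, counted from the reactant at its lowest located minimum, by 1.1 kcal/mol. Turning to the other solvent, going from the gas phase to a conductor-like polarizable continuum model of toluene at B3LYP-D3(BJ)/def2-SVP, in electronic energy, moves the barrier, counted from the reactant at its lowest located minimum, by 0.1 kcal/mol, which counts as about the same. There too a second model has its say: going from the gas phase to the SMD (solvation model based on density) continuum model of toluene at B3LYP-D3(BJ)/def2-SVP, in electronic energy, moves the barrier, counted from the reactant at its lowest located minimum, by 1.0 kcal/mol, which counts as about the same.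

So much for the climb; where does the step lead? The opening has a -7.2 kcal/mol reaction energy in electronic energy between the minima at the two ends of the path at B3LYP-D3(BJ)/def2-SVP in the gas phase. It also has a -0.7 kcal/mol reaction energy in electronic energy between the minima at the two ends of the path at ωB97M-V/def2-TZVP//B3LYP-D3(BJ)/def2-SVP in the gas phase.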